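Let us start with what is drawn. The reactant is `N/[CH:3]=[C:2](\N)C[CH2:6][CH:8]=O`. C3 is one end of a carbon-carbon double bond and carries an amino group and a hydrogen. C2 is the other end, and it carries the second amino group and a methylene group. That methylene is joined to C6, a second methylene, and C6 is joined to C8, the aldehyde carbon. The product is `N[CH:3]([CH:8]=O)[C:2]1(N)C[CH2:6]1`. There the formyl group sits on C3, and C2 is a corner of a three-membered ring whose other corners are C6 and the unlabelled methylene.

So we can read off what must happen. The bond C8-C3 forms. The bond C6-C8 breaks. The bond C6-C2 forms, and that closes the small ring. The bond C2-C3 drops to a single bond. The four reacting atoms C2, C3, C8 and C6 make a ring of four atoms at the transition state.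

What would one say from the structures alone? The forecaster reasoned that C3 pushes the alkene density into the carbonyl carbon C8, and it reasoned that this addition should be the cheapest motion. It expected the oxygen then to expel C6, with C2 expected to capture it. The forecaster thought that a free carbanion at C6 would be too unstable, so it expected expulsion and capture to run within a single transition state. It expected the profile to run in two stages all the same. The forecaster judged that the two amino groups would help. Against them it expected the loss of the conjugated diamine, the cost of the small ring and unsolvated charge separation to count. The forecaster judged that the step would give back almost nothing in energy, so the transition state should be late.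

Now we walk the path. Two conventions before any number: energies are given in electronic energy at B3LYP-D3(BJ)/def2-SVP in the gas phase, unless something else is named, and a barrier is counted from the minimum at the reactant end of the path. Also, charges are IAO charges and bond orders are Wiberg bond orders in the IAO basis.

We look at the middle of the stretch and ask where the formyl carbon stands between its old partner and its new one. 49% into the stretch of the path in which the bonds change, the electronic energy at B3LYP-D3(BJ)/def2-SVP in the gas phase stands at 48.5 kcal/mol above the minimum at the reactant end of the path; C6-C2 is 2.18 Å long (bond order 0.11), C8-C3 is 1.62 Å long (0.79), C6-C8 is 1.97 Å long (0.62).

The next thing to watch is C6 and its distance to C2, beyond the top. 76% into that stretch the energy stands at 44.4 kcal/mol; C6-C2 is 1.98 Å long (bond order 0.53), C8-C3 is 1.53 Å long (0.93), C6-C8 is 2.41 Å long (0.19).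

Where is the top itself? By the calculation, the transition state lies at 56% of the stretch of the path in which the bonds change. On its position: the blind forecast that the transition state would be late does not hold: judged by how far the bond changes have come, the transition state is central.

Which bond moves when? For the formyl carbon and its new partner, C8-C3 reaches half of its change at 28% of the stretch of the path in which the bonds change. For the bond to its old partner, C6-C8 reaches half of its change at 55% of that stretch. For the ring closure, C6-C2 reaches half of its change at 73% of that stretch. On the sequence: the blind forecast that C8-C3 would change before C6-C8 along the path holds: along the path C6-C8 lags behind C8-C3. On the shape of the path: the forecast that the path would run in two stages does not hold: along the path the bonds change in one stage.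

How high is the climb? The calculation gives a 49.9 kcal/mol barrier in electronic energy above the minimum at the reactant end of the path at B3LYP-D3(BJ)/def2-SVP in the gas phase. With the second functional on the same geometries it gives a 52.8 kcal/mol barrier in electronic energy above the minimum at the reactant end of the path at ωB97M-V/def2-TZVP//B3LYP-D3(BJ)/def2-SVP in the gas phase. On the height: the blind forecast of 37.0 kcal/mol for the barrier in electronic energy above the minimum at the reactant end of the path at B3LYP-D3(BJ)/def2-SVP in the gas phase came out 12.9 kcal/mol too low.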